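What the forecaster could not see was any energy, length or charge from the calculation. What it could see was the drawing, with the bonds that change marked on it: `CS[C:6](=[S:4])[O:5][C@:2](C)(C(C)=O)[CH3:9]>>CS[C:6]([SH:4])=[O:5].CC(=O)[C:2](C)=[CH2:9]`. The step drawn here, read from left to right, is a Chugaev elimination.

Read the left side the way you would read any substrate before setting up a reaction. C6 carries a methylthio group, a double bond to S4 and a single bond to O5. O5 is joined to C2, and C2 carries an acetyl group and two methyl groups. One of those methyl groups is C9, the carbon that holds H9. On the right side S4 holds the former H9, O5 is the carbonyl oxygen on C6, and C2 and C9 are joined by a double bond next to the acetyl group. So the H9-C9 bond breaks, the C2-O5 bond breaks and the H9-S4 bond forms. C9-C2 rises to a double bond, O5-C6 rises to a double bond, and C6-S4 drops to a single bond. The two products are `CSC(=O)S` and `C=C(C)C(C)=O`.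

The forecaster pictured S4 reaching over to H9 through a ring of six atoms while C2-O5 let go. The forecaster reasoned that nothing charged would form, so the barrier should depend on how well that ring could arrange itself and how much the bonds would be stretched at the top. The forecaster reasoned that a tertiary C2 should bear partial positive character well, and that this would lower the barrier. The forecaster argued that the acetyl group would pull electron density toward itself and work against that help. It also thought that conjugation of the new double bond with the acetyl carbonyl would help. The forecaster judged the barrier from the balance of these effects. The forecaster expected C2-O5 to be stretched past its normal length at the top, since the carbon end should stabilise the growing charge. It expected the hydrogen to be partway across from C9 to S4. The forecaster judged that bond breaking and bond forming would be roughly balanced, and it concluded that the transition state would be central.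

Now the calculation, and the energies come in here. Energies are given in electronic energy at ωB97M-V/def2-TZVP//B3LYP-D3(BJ)/def2-SVP in the gas phase, unless something else is named, and a barrier is counted from the minimum at the reactant end of the path. In the calculation the step as a whole comes with a reaction energy of 1.9 kcal/mol in electronic energy between the minima at the two ends of the path at ωB97M-V/def2-TZVP//B3LYP-D3(BJ)/def2-SVP in the gas phase. The climb to the top then comes out as a 34.7 kcal/mol barrier in electronic energy above the minimum at the reactant end of the path at ωB97M-V/def2-TZVP//B3LYP-D3(BJ)/def2-SVP in the gas phase. The blind forecast of 32.0 kcal/mol for the barrier in electronic energy above the minimum at the reactant end of the path at ωB97M-V/def2-TZVP//B3LYP-D3(BJ)/def2-SVP in the gas phase came out 2.7 kcal/mol too low.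

Next, the geometry, beginning with the bond to the leaving oxygen. The optimised structures have C2-O5 measuring 1.47 Å at the reactant end of the path and C2-O5 measuring 2.16 Å at the transition state. The forecast of 2.05 Å for C2-O5 came out 0.11 Å too short, which counts as a hit.

The hydrogen sits on C9 with H9-C9 measuring 1.10 Å at the reactant end of the path, and the saddle point shows H9-C9 measuring 1.20 Å at the transition state. On the sulfur side the computed path has H9-S4 measuring 1.35 Å at the product end of the path and H9-S4 measuring 1.91 Å at the transition state. The forecast of 1.72 Å for H9-S4 came out 0.19 Å too short.

The transition state is s-cis: the oxygen of the non-reacting carbonyl group on C2 lies on the same side of its bond to C2 as the forming double bond C9-C2. The four atoms H9, C9, C2 and O5 show an angle H9-C9-C2-O5 of -18° at the transition state.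

What remains is the look of the top of the path. The bond orders are of Wiberg's kind, in the IAO basis and the charges are IAO charges, at B3LYP-D3(BJ)/def2-SVP. Around the ring the saddle point has a bond order of 0.24 for H9-S4 at the transition state, a bond order of 0.66 for H9-C9 and a bond order of 0.24 for C2-O5. The other ring bonds show a bond order of 1.27 for C9-C2, a bond order of 1.50 for O5-C6 and a bond order of 1.30 for C6-S4. The path runs in one stage, and along the path C2-O5 changes before H9-C9. Likewise, along the path C2-O5 changes before H9-S4. C2-O5 stands at 72% of its change in bond order at the transition state, while H9-C9 stands at 30% of its change in bond order. H9-S4 stands at 24% of its change in bond order, and the three forming and breaking bonds have made 42% of their change in bond order on average. Bond breaking, chiefly at C2-O5, runs further ahead of bond forming than the forecaster's guess of a rough balance suggested. The blind forecast that the transition state would be central holds: this is a central transition state.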